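What did the forecaster have in front of it, and what was withheld? It had the two drawn molecules, the list of bonds that change, the method and the medium. It had no energy, no distance and no bond order from the calculation. The whole step is `[CH2:4]=[N+:6]=[N-:8].O=C1N(C2CC2)C(=O)[CH:2]=[CH:5]1>>O=C1N(C2CC2)C(=O)[C@@H:2]2[N:8]=[N:6][CH2:4][C@H:5]12`. To fix the names, partner A is `[CH2:4]=[N+:6]=[N-:8]`, which bears C4, N6 and N8, and partner B is `O=C1[CH:5]=[CH:2]C(=O)N1C1CC1`, which bears C2 and C5. On the drawing, partner A is a chain of three heavy atoms, with C4 at one end and N8 at the other. Partner B is a five-membered imide ring whose carbon-carbon double bond C5-C2 lies between two carbonyl groups, and whose nitrogen bears a cyclopropyl group. C4-C5 forms and N8-C2 forms, so a second five-membered ring is joined to the imide ring in `O=C1[C@H]2CN=N[C@H]2C(=O)N1C1CC1`.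

How did the reasoning go from there? The forecaster reasoned that the highest occupied orbital of the three-atom chain would be concentrated on C4. It thought that the two carbonyl groups would leave C2 and C5 short of electrons, so that the attack of C4 on the alkene should be the main interaction. It expected C4-C5 to be the shorter of the two new contacts at the saddle point, since N8 was thought to be the weaker nucleophile. On the energy, the forecaster argued that the intrinsic electronic barrier should be low, and that joining two free molecules would cost entropy on top of it. The forecaster assumed that two sigma bonds made from two pi bonds would release much free energy, so the transition state should come early, with both new bonds still long.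

What has to be known before anything else? The geometry at the saddle point, where the reacting atoms form a ring of five atoms. For the carbon-carbon contact the optimised structure has a C4-C5 distance of 2.17 Å at the transition state, against a C4-C5 distance of 1.54 Å at the product end of the path. The blind forecast of 2.20 Å for C4-C5 at the transition state was 0.03 Å too long, which counts as a hit. The second contact needs the same two figures. Here the calculation finds an N8-C2 distance of 2.40 Å, and the finished ring has an N8-C2 distance of 1.51 Å at the product end of the path. As to this distance, the blind forecast of 2.45 Å for N8-C2 at the transition state was 0.05 Å too long, which counts as a hit.

A distance alone does not tell how much bonding there is, and a definition is needed for that: bond orders are Wiberg bond orders in the IAO basis and charges are IAO charges, at B3LYP-D3(BJ)/def2-SVP. By that yardstick, C4-C5 has covered 37% of the way to its product bond order at the transition state, and N8-C2 has covered 25% of the way to its product bond order. Over the pair, the two forming bonds have made 31% of their change in bond order on average. Where on the path does that place the saddle point? The blind forecast that the transition state would be early holds: the saddle point is early.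

Which way does charge move between the molecules? The frontier orbitals come into it, and the gap from the HOMO of partner A to the LUMO of partner B at B3LYP-D3(BJ)/def2-SVP, 3.3 eV, is smaller than the gap from the HOMO of partner B to the LUMO of partner A at B3LYP-D3(BJ)/def2-SVP, 5.7 eV. In the computed charges, partner A has given up 0.20 e of charge at the transition state.

How high is the climb? A convention has to be fixed for that question: energies are given in free energy (low modes after Grimme, 1 atm) at ωB97M-V/def2-TZVP//B3LYP-D3(BJ)/def2-SVP in the gas phase, unless something else is named, and a barrier is counted from the separated molecules. What does it cost to bend each molecule into shape, and what does their contact return? In the computed split, the 15.6 kcal/mol of electronic energy to distort partner A, the 6.6 kcal/mol of electronic energy to distort partner B and the electronic interaction energy of -17.8 kcal/mol between them add up to the barrier of 4.4 kcal/mol in electronic energy above the separated molecules at B3LYP-D3(BJ)/def2-SVP in the gas phase. The quantity that the forecaster was asked for is another one, the free energy. The calculation gives a barrier in free energy (low modes after Grimme, 1 atm) above the separated molecules at ωB97M-V/def2-TZVP//B3LYP-D3(BJ)/def2-SVP in the gas phase that comes to 21.9 kcal/mol. On this figure, the blind forecast of 22.0 kcal/mol for the barrier in free energy (low modes after Grimme, 1 atm) above the separated molecules at ωB97M-V/def2-TZVP//B3LYP-D3(BJ)/def2-SVP in the gas phase was 0.1 kcal/mol too high, which counts as a hit.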